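`C/[N+:9]([CH2-:4])=[CH:8]/C.FC(F)(F)[C:6]#[CH:3]`

Let us start with the bonds. C8-C6 forms and C4-C3 forms, and these two new bonds join `[CH2-:4]/[N+:9](C)=[CH:8]\C` to `[CH:3]#[C:6]C(F)(F)F`. In the drawing N9 bears the positive charge and C4 the negative one, with a methyl group on N9 and another on C8. On the alkyne, C6 carries the trifluoromethyl group and C3 a hydrogen. The triple bond C6-C3 drops to a double bond, and the double bond C8-N9 drops to a single bond. What comes out is `C[C@H:8]1[C:6](C(F)(F)F)=[CH:3][CH2:4][N:9]1C`, a ring of five atoms as drawn, with N9 between C4 and C8.

Now the questions we want on the board. How high is the saddle point of this step? And when somebody asks us for the barrier, which quantity do we quote?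

We fix our convention at this point: barriers are counted from the complex of the two partners; unless something else is named they are given in electronic energy, in the gas phase, at ωB97M-V/def2-TZVP//B3LYP-D3(BJ)/def2-SVP.

For the bare climb the calculation finds a 0.9 kcal/mol barrier in electronic energy above the complex of the two partners at ωB97M-V/def2-TZVP//B3LYP-D3(BJ)/def2-SVP in the gas phase. That is where we begin, and we now walk through the kinds of energy one by one.

What does the zero-point energy do? Here going from electronic energy to electronic energy with zero-point energy at B3LYP-D3(BJ)/def2-SVP in the gas phase moves the barrier, counted from the complex of the two partners, by 0.3 kcal/mol, which counts as about the same. The same saddle point then carries a 1.2 kcal/mol barrier in electronic energy with zero-point energy above the complex of the two partners at ωB97M-V/def2-TZVP//B3LYP-D3(BJ)/def2-SVP in the gas phase.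

Next the thermal terms. In the computed frequencies, going from electronic energy to enthalpy at B3LYP-D3(BJ)/def2-SVP in the gas phase moves the barrier, counted from the complex of the two partners, by 0.4 kcal/mol, which counts as about the same. We write down a 0.5 kcal/mol barrier in enthalpy above the complex of the two partners at ωB97M-V/def2-TZVP//B3LYP-D3(BJ)/def2-SVP in the gas phase.

Then the free energy, which is what people usually mean. As for the step from the bare climb, going from electronic energy to free energy (harmonic, 1 atm) at B3LYP-D3(BJ)/def2-SVP in the gas phase raises the barrier, counted from the complex of the two partners, by 1.3 kcal/mol. The number to quote is a 2.2 kcal/mol barrier in free energy (harmonic, 1 atm) above the complex of the two partners at ωB97M-V/def2-TZVP//B3LYP-D3(BJ)/def2-SVP in the gas phase.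

How are the soft vibrations handled? With the other treatment we obtain a 1.9 kcal/mol barrier in free energy (low modes after Grimme, 1 atm) above the complex of the two partners at ωB97M-V/def2-TZVP//B3LYP-D3(BJ)/def2-SVP in the gas phase.

Last comes the standard state. The standard state of a free energy for dissolved species is a fixed reference concentration of one mole per litre for every species, in place of the reference pressure used for a gas. With the harmonic treatment the optimised structures give a 2.2 kcal/mol barrier in free energy (harmonic, 1 M) above the complex of the two partners at ωB97M-V/def2-TZVP//B3LYP-D3(BJ)/def2-SVP in the gas phase. With the soft modes treated the other way, our board ends on a 1.9 kcal/mol barrier in free energy (low modes after Grimme, 1 M) above the complex of the two partners at ωB97M-V/def2-TZVP//B3LYP-D3(BJ)/def2-SVP in the gas phase.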